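`C[O:9][C:4][CH2:5]c1ncco1`

Groups first: on the left, C4 holds a methoxy group through O9 and is bonded to C5, with no hydrogen of its own; C5, next door, carries H5, one further hydrogen and an oxazole ring, attached at the ring carbon between nitrogen and oxygen. The reaction as drawn: `C[O:9][C:4][CH2:5]c1ncco1>>C[O:9]/[CH:4]=[CH:5]/c1ncco1`. The step drawn here, read from left to right, is a 1,2-shift of hydrogen in a singlet carbene. The oxazole ring is five-membered, with one nitrogen and one oxygen. The left molecule is the carbene, with C4 as its divalent carbon; the right one is an enol ether, with the methoxy group and the ring drawn trans across C5-C4. H5-C4 is the new bond on the product side and H5-C5 is lost: H5 passes from C5 to C4. C5-C4 rises to a double bond. On the right, C4 holds the former H5 and the methoxy group, and C5 holds its one remaining hydrogen and the ring. The two levels differ in how the energy is computed, not in the structures: the geometries are those of B3LYP-D3(BJ)/def2-SVP; reaction energies are differences between the reactant and the product, each at its lowest located minimum; the comparison is of electronic energies in the gas phase. From M06-2X/def2-TZVP to ωB97M-V/def2-TZVP this step's reaction energy goes from -55.0 kcal/mol to -52.0 kcal/mol: a shift of +3.0 kcal/mol. Within the class, over 117 counted steps, the median shift is +2.5 kcal/mol, with eight of ten between +1.8 kcal/mol and +3.1 kcal/mol; this step is among those counted and lies inside that span. On a further step of the class, add 2.5 kcal/mol to its reaction energy at M06-2X/def2-TZVP to estimate the one at ωB97M-V/def2-TZVP, allowing 0.7 kcal/mol (how far that span reaches from its median); what the margin covers is the shift's spread among the counted steps, not the error of either level. For this step the rule yields -55.0 kcal/mol plus 2.5 kcal/mol, that is -52.5 kcal/mol; at ωB97M-V/def2-TZVP the calculation gives -52.0 kcal/mol; the difference, 0.5 kcal/mol, is inside the margin.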